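We start at the board with the ring of six atoms in which the bonds change, and we draw the step that holds it: `COC/[CH:3]=[CH:1]/[CH:5]=[CH:7]/C.C[C:6]#[C:8]C#N>>COC[C@@H:3]1[CH:1]=[CH:5][C@H:7](C)[C:8](C#N)=[C:6]1C`. The step drawn here, read from left to right, is a Diels-Alder reaction with an alkyne as the dienophile.

Four of the ring atoms, C3, C1, C5 and C7, belong to `C/[CH:7]=[CH:5]/[CH:1]=[CH:3]/COC`, and the other two, C8 and C6, belong to `C[C:6]#[C:8]C#N`. C3 carries the methoxymethyl group and C7 a methyl group; C8 carries the cyano group and C6 a methyl group. Two bonds form, C7-C8 and C3-C6. C5-C1 rises to a double bond, C1-C3 and C7-C5 drop to single bonds, and C8-C6, the triple bond of the alkyne, ends as a double bond.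

Now let us ask what we mean when we say the barrier of this step. How high does the saddle point stand? And how far does that height move as we change the kind of energy?

We need one convention on the board: unless the sentence names something else, read every energy as electronic energy at ωB97M-V/def2-TZVP on geometries from B3LYP-D3(BJ)/def2-SVP in the gas phase and every barrier as measured from the separated molecules. On that convention, the step has a 23.6 kcal/mol barrier in electronic energy above the separated molecules at ωB97M-V/def2-TZVP//B3LYP-D3(BJ)/def2-SVP in the gas phase.

Let us walk along the kinds of energy from there. With zero-point energy included, we write a 25.4 kcal/mol barrier in electronic energy with zero-point energy above the separated molecules at ωB97M-V/def2-TZVP//B3LYP-D3(BJ)/def2-SVP in the gas phase. As a shift, going from electronic energy to electronic energy with zero-point energy at B3LYP-D3(BJ)/def2-SVP in the gas phase raises the barrier, counted from the separated molecules, by 1.8 kcal/mol.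

Enthalpy comes next, and the step carries a 24.5 kcal/mol barrier in enthalpy above the separated molecules at ωB97M-V/def2-TZVP//B3LYP-D3(BJ)/def2-SVP in the gas phase. For this kind of energy, going from electronic energy to enthalpy at B3LYP-D3(BJ)/def2-SVP in the gas phase moves the barrier, counted from the separated molecules, by 0.9 kcal/mol: the two values count as about the same.

Now we turn to free energy, with harmonic modes, and we write down a 38.1 kcal/mol barrier in free energy (harmonic, 1 atm) above the separated molecules at ωB97M-V/def2-TZVP//B3LYP-D3(BJ)/def2-SVP in the gas phase. The shift on this rung is plain: going from electronic energy to free energy (harmonic, 1 atm) at B3LYP-D3(BJ)/def2-SVP in the gas phase raises the barrier, counted from the separated molecules, by 14.5 kcal/mol.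

Next we treat the low modes after Grimme, and the board shows a 38.5 kcal/mol barrier in free energy (low modes after Grimme, 1 atm) above the separated molecules at ωB97M-V/def2-TZVP//B3LYP-D3(BJ)/def2-SVP in the gas phase.

One rung remains, the standard state. The standard state of a free energy for a dissolved species is the hypothetical ideal solution at unit molar concentration.

On that state, the harmonic treatment gives a 36.2 kcal/mol barrier in free energy (harmonic, 1 M) above the separated molecules at ωB97M-V/def2-TZVP//B3LYP-D3(BJ)/def2-SVP in the gas phase. The treatment after Grimme gives a 36.6 kcal/mol barrier in free energy (low modes after Grimme, 1 M) above the separated molecules at ωB97M-V/def2-TZVP//B3LYP-D3(BJ)/def2-SVP in the gas phase. As a shift, going from electronic energy to free energy (low modes after Grimme, 1 M) at B3LYP-D3(BJ)/def2-SVP in the gas phase raises the barrier, counted from the separated molecules, by 13.0 kcal/mol.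

Where does the step lead? In the product the six carbons close a ring, with C1-C5 and C8-C6 as its double bonds.

The path has a -54.0 kcal/mol reaction energy in electronic energy between the minima at the two ends of the path at B3LYP-D3(BJ)/def2-SVP in the gas phase.

The step shows a -58.3 kcal/mol reaction energy in electronic energy between the minima at the two ends of the path at ωB97M-V/def2-TZVP//B3LYP-D3(BJ)/def2-SVP in the gas phase.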